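Start with the drawing, since everything else has to answer to it: `CCC[C:5]#[N+:2][C-:7](C)[CH:9]=[CH2:1]>>CCC[C:5]1=[N:2][C:7](C)=[CH:9][CH2:1]1`. C5 carries a propyl group and a triple bond to N2, and N2 bears the formal positive charge. N2 is also bonded to C7, which bears the formal negative charge, a methyl group and a vinyl group made up of C9 and C1. The methylene end of that vinyl group, C1, has to reach C5. One new bond, C5-C1, forms, so a ring of five atoms closes: C5, N2, C7, C9 and C1. In the same step C7-C9 rises to a double bond, C9-C1 drops to a single bond and C5-N2 drops from a triple to a double bond.

As drawn, from left to right, this step is a 1,5-electrocyclisation of a C-vinyl nitrile ylide.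

What has to be known before anyone quotes "the barrier" of this step? From which point is the climb counted? How much of the number belongs to the level of theory? What does a continuum of solvent do to it? A convention comes first: unless something else is named, barriers are counted from the reactant at its lowest located minimum and given in electronic energy, in the gas phase, at ωB97M-V/def2-TZVP//B3LYP-D3(BJ)/def2-SVP. On that footing, the step has a barrier that comes to 10.4 kcal/mol above the reactant at its lowest located minimum, in electronic energy at ωB97M-V/def2-TZVP//B3LYP-D3(BJ)/def2-SVP in the gas phase.

Is that the one possible starting point? The path of this step begins at a minimum of its own at the reactant end. Measured along the path itself, the step has a barrier that comes to 9.3 kcal/mol above the minimum at the reactant end of the path, in electronic energy at ωB97M-V/def2-TZVP//B3LYP-D3(BJ)/def2-SVP in the gas phase.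

Next comes the level of theory, with the geometries held fixed. Side by side, the barrier in electronic energy above the reactant at its lowest located minimum in the gas phase, always with the saddle point and the minima on both sides as optimised at B3LYP-D3(BJ)/def2-SVP, comes to 12.8 kcal/mol at B3LYP-D3(BJ)/def2-SVP, 12.8 kcal/mol at M06-2X/6-31G(d), 13.6 kcal/mol at M06-2X/def2-TZVP, 11.5 kcal/mol at ωB97X-D/6-311+G(d,p) and 10.4 kcal/mol at ωB97M-V/def2-TZVP.

What does each change amount to on its own, set against the level of the geometry? For the first pair, in electronic energy in the gas phase, the change from B3LYP-D3(BJ)/def2-SVP to M06-2X/6-31G(d)//B3LYP-D3(BJ)/def2-SVP moves the barrier, counted from the reactant at its lowest located minimum, by 0.0 kcal/mol: the two values count as about the same. For the second, in electronic energy in the gas phase, the change from B3LYP-D3(BJ)/def2-SVP to M06-2X/def2-TZVP//B3LYP-D3(BJ)/def2-SVP moves the barrier, counted from the reactant at its lowest located minimum, by 0.8 kcal/mol: the two values count as about the same. For the third, in electronic energy in the gas phase, the change from B3LYP-D3(BJ)/def2-SVP to ωB97X-D/6-311+G(d,p)//B3LYP-D3(BJ)/def2-SVP lowers the barrier, counted from the reactant at its lowest located minimum, by 1.3 kcal/mol.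

The medium remains to be checked, with two solvents and two continuum models to go through. For the first solvent, the barrier, counted from the reactant at its lowest located minimum, moves by 0.6 kcal/mol on the way from the gas phase into a conductor-like polarizable continuum model of acetonitrile, at B3LYP-D3(BJ)/def2-SVP, in electronic energy: the two values count as about the same. The second model of that solvent gives this account: the barrier, counted from the reactant at its lowest located minimum, moves by 0.6 kcal/mol on the way from the gas phase into the SMD (solvation model based on density) continuum model of acetonitrile, at B3LYP-D3(BJ)/def2-SVP, in electronic energy: the two values count as about the same.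

Now the other solvent. With the first model, the barrier, counted from the reactant at its lowest located minimum, moves by 0.3 kcal/mol on the way from the gas phase into a conductor-like polarizable continuum model of toluene, at B3LYP-D3(BJ)/def2-SVP, in electronic energy: the two values count as about the same. With the second, the barrier, counted from the reactant at its lowest located minimum, moves by 0.1 kcal/mol on the way from the gas phase into the SMD (solvation model based on density) continuum model of toluene, at B3LYP-D3(BJ)/def2-SVP, in electronic energy: the two values count as about the same.

Where does the closed ring leave the system?

The step has a reaction energy that comes to -43.3 kcal/mol between the minima at the two ends of the path, in electronic energy at B3LYP-D3(BJ)/def2-SVP in the gas phase.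

The step has a reaction energy that comes to -52.6 kcal/mol between the minima at the two ends of the path, in electronic energy at ωB97M-V/def2-TZVP//B3LYP-D3(BJ)/def2-SVP in the gas phase.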